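`C/[CH:4]=[CH:6]\[N:8]=[C:5](/C)O`

Start with the bonds to be made and broken, all among C4, C5, C6 and N8: `C/[CH:4]=[CH:6]\[N:8]=[C:5](/C)O>>C[CH:4]1[CH:6]=[N:8][C:5]1(C)O`. In this step, as in every member of its class, a carbon-carbon bond forms, a carbon-nitrogen single bond becomes a double bond, a carbon-carbon double bond becomes a single bond and a carbon-nitrogen double bond becomes a single bond; the members are steps that start from one molecule, all from a public data set and recomputed here. The class takes in which changing bonds share an atom and leaves out all else in a structure; in size the members go up to 10 non-hydrogen atoms. What is the reactant? It is an open chain whose reacting atoms run C4, C6, N8, C5, with double bonds at C6-C4 and C5-N8 and a single bond at C6-N8. What sits on those atoms? C4 bears a methyl group and a hydrogen, C6 bears a hydrogen, and C5 bears a methyl group and a hydroxyl group; N8 bears nothing beyond its two neighbours in the chain. The ends of that stretch are C4 and C5, and you join them: the C5-C4 bond forms. Now take the remaining bonds in turn. C6-C4 drops to a single bond, C6-N8 rises to a double bond, and C5-N8 drops to a single bond. At the saddle point the reacting atoms form a ring of four atoms. What do you have in the product? A four-membered ring with a carbon-nitrogen double bond in it, and C5 is now a saturated ring carbon carrying the hydroxyl group. On geometries from B3LYP-D3(BJ)/def2-SVP throughout: electronic energies in the gas phase, with barriers from the minimum at the reactant end of the path. Between B3LYP/def2-SVP and B3LYP-D3(BJ)/def2-SVP this step's barrier moves by -0.3 kcal/mol: from 47.6 kcal/mol to 47.3 kcal/mol. The class's own record, 289 steps computed alike: a median move of -0.3 kcal/mol, eight of ten from -0.8 kcal/mol to +0.1 kcal/mol: this step lies inside that span. A small median move, -0.3 kcal/mol: the allowance is what to mind; what carries over to a next step computed alike is the barrier at B3LYP/def2-SVP plus the class's median, with an allowance of 0.5 kcal/mol, as an estimate of the barrier at B3LYP-D3(BJ)/def2-SVP: of the steps counted, eight of ten or more bear that out. With nothing added this step's barriers at B3LYP/def2-SVP and at B3LYP-D3(BJ)/def2-SVP lie 0.3 kcal/mol apart; once the median is added the distance is 0.0 kcal/mol (the sum: 47.3 kcal/mol): within the allowance. This step belongs to the 289 steps counted.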